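Trust only what is drawn, and begin with the drawing, at the reactant end of the path, where every bond stands as in the left-hand structure: `COCC1(COC)C[C:1]([C:2](=[O:4])[O-:10])([N+:8](=[O:9])[O-:7])C1>>COCC1(COC)C[C:1](=[N+:8]([O-:9])[O-:7])C1.[C:2](=[O:4])=[O:10]`. The step drawn here, read from left to right, is a loss of carbon dioxide from a nitroacetate anion.

On the left, C1 is a ring carbon with four bonds: two to its ring neighbours, one to C2 and one to N8. The ring as drawn holds four carbon atoms, and one of them carries two methoxymethyl groups. C2 has a double bond to O4 and a single bond to O10, and O10 bears the negative formal charge. N8 bears a positive formal charge, with a double bond to O9 and a single bond to O7, which is drawn negative. On the right, C2, O4 and O10 have left as carbon dioxide. C1 keeps its two ring neighbours and has a double bond to N8, whose oxygens O9 and O7 are each drawn negative.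

One bond breaks as drawn: C2-C1. O10-C2 rises to a double bond, C1-N8 rises to a double bond, and N8-O9 drops to a single bond. Those are the drawn facts. A drawing carries no lengths and no energies, and it leaves the real questions open. How far is C2-C1 stretched at the transition state? Where on the path does that transition state lie? How high is it, and where does the product end stand against the reactant end?

Any answer needs its yardstick. Unless something else is named, an energy here is an electronic energy at B3LYP-D3(BJ)/ma-def2-SVP (with p functions on hydrogen) in a conductor-like polarizable continuum model of water and a barrier is counted from the minimum at the reactant end of the path; the geometries were optimised in that medium too. Bond orders are Wiberg bond orders in the IAO basis and charges are IAO charges.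

Start with C2-C1, the one bond drawn as breaking. What length and order does it have at the start of the stretch? The point at 5% of the stretch of the path in which the bonds change has an electronic energy at B3LYP-D3(BJ)/ma-def2-SVP (with p functions on hydrogen) in a conductor-like polarizable continuum model of water of 2.7 kcal/mol above the minimum at the reactant end of the path, with 1.65 Å for C2-C1 (bond order 0.81).

The same bond again. At what place is C2-C1 half changed? C2-C1 is half changed at 48% of the stretch of the path in which the bonds change.

And the transition state, where does it lie? The transition state is reached at 72% of that stretch. Look at C2-C1 once more: what remains of it at that place? The point at 72% of the stretch of the path in which the bonds change has an electronic energy at B3LYP-D3(BJ)/ma-def2-SVP (with p functions on hydrogen) in a conductor-like polarizable continuum model of water of 16.5 kcal/mol above the minimum at the reactant end of the path, with 2.32 Å for C2-C1 (bond order 0.19). The point at 72% of that stretch is not the path's end: its energy stands 4.1 kcal/mol above the minimum at the product end of the path. The step has a 12.4 kcal/mol reaction energy in electronic energy between the minima at the two ends of the path at B3LYP-D3(BJ)/ma-def2-SVP (with p functions on hydrogen) in a conductor-like polarizable continuum model of water.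

How far has C2-C1 moved in bond order at the transition state? At the transition state the breaking bond stands at 78% of its change in bond order; under 40% counts as early and over 60% as late, so it is late; the per cent of the stretch measures something else, the place on the way. The path runs in one stage.

How high is the climb to that transition state, and what does a second level of theory give for it? The calculation gives a barrier of 16.5 kcal/mol in electronic energy above the minimum at the reactant end of the path at B3LYP-D3(BJ)/ma-def2-SVP (with p functions on hydrogen) in a conductor-like polarizable continuum model of water. Beside it stands a barrier of 21.0 kcal/mol in electronic energy above the minimum at the reactant end of the path at ωB97M-V/def2-TZVP//B3LYP-D3(BJ)/ma-def2-SVP (with p functions on hydrogen) in a conductor-like polarizable continuum model of water.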